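Two groups mark the ring in `O=[C:2]1[CH:9]=[C:3](F)[CH2:8]1>>O=[C:2]=[CH:9][C:3](F)=[CH2:8]`: a carbonyl oxygen on C2 and a fluorine on C3. The reactant is a four-membered ring. C8, a methylene carbon, is bonded to both C2 and C3, so the carbonyl group stands on one end of the bond that breaks and the fluorine on the atom next to its other end. C9 carries one hydrogen and links C2 and C3 on the other side of the ring.

The step drawn here, read from left to right, is an electrocyclic ring opening of a cyclobutenone to a vinylketene.

As drawn, C2-C8 breaks and no new connection between atoms forms. C2-C9 rises to a double bond, C3-C8 rises to a double bond, and C9-C3 drops to a single bond. The fluorine stays on C3, which ends up in the open chain beside a terminal methylene.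

The drawing alone leaves several matters open. How far does C2-C8 stretch at the saddle point, and how far has its bond order moved there? What do the neighbouring bonds show at that point? Does charge shift at the two ends of the breaking bond? How high is the barrier, and where does the step end?

In what follows, by bond order is meant the Wiberg bond order in the IAO basis, by charge the IAO charge, at B3LYP-D3(BJ)/def2-SVP. The calculation places C2-C8 at 1.58 Å at the reactant end of the path and C2-C8 at 2.12 Å at the transition state. At this point of the path the breaking bond shows a C2-C8 bond order of 0.43, and C2-C8 has covered 56% of the way to its product bond order. The neighbouring ring bonds carry a C2-C9 bond order of 1.33, a C3-C8 bond order of 1.31 and a C9-C3 bond order of 1.37. This is a central transition state, and along the path the bonds change in one stage.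

At the carbonyl end of the breaking bond stand C2 with a charge of 0.38 e at the reactant end of the path and C2 with a charge of 0.42 e at the transition state. At the methylene end stand C8 with a charge of -0.33 e at the reactant end of the path and C8 with a charge of -0.42 e at the transition state.

For the energies, unless something else is named, barriers are counted from the minimum at the reactant end of the path and given in electronic energy, in the gas phase, at ωB97M-V/def2-TZVP//B3LYP-D3(BJ)/def2-SVP. In the calculation the step has a barrier of 24.6 kcal/mol above the minimum at the reactant end of the path, in electronic energy at ωB97M-V/def2-TZVP//B3LYP-D3(BJ)/def2-SVP in the gas phase. It ends with a -1.3 kcal/mol reaction energy between the minima at the two ends of the path, in electronic energy at ωB97M-V/def2-TZVP//B3LYP-D3(BJ)/def2-SVP in the gas phase.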